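Start with the drawing: `COC[C:4](=[O:3])/[CH:5]=[C:2](/C(F)(F)F)[O:1][SiH3:8]>>COC/[C:4]([O:3][SiH3:8])=[CH:5]/[C:2](C(F)(F)F)=[O:1]`. Which groups sit on the reacting atoms? C2 carries the trifluoromethyl group and O1, and O1 carries the silyl group. C4 carries the methoxymethyl group and the carbonyl oxygen O3. Between them stands C5 with its one hydrogen.

As drawn, from left to right, this step is a 1,5-shift of a silyl group between the two oxygens of a silyl enol ether of a 1,3-dicarbonyl compound.

What must change? The O1-Si8 bond breaks and the O3-Si8 bond forms. In the same step, C4-C5 rises to a double bond, C2-O1 rises to a double bond, O3-C4 drops to a single bond and C5-C2 drops to a single bond.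

What would you expect from the structures alone? The forecaster pictured silicon bound to both oxygens at once. It reasoned that silicon could readily expand its coordination. It argued that the bond being formed would compensate for the one being broken. A silyl group with three hydrogens should meet minimal resistance. The forecaster guessed a figure for the barrier from that picture.

And where does the carbonyl end up? It moves from C4 to C2, next to the trifluoromethyl group. The forecaster reasoned that a carbonyl there would be destabilised. It concluded that the product should lie above the reactant.

Now turn to the calculation. Barriers are counted from the reactant at its lowest located minimum; unless something else is named they are given in electronic energy, in the gas phase, at ωB97M-V/def2-TZVP//B3LYP-D3(BJ)/def2-SVP. How high is the climb? The saddle point carries a 6.1 kcal/mol barrier in electronic energy above the reactant at its lowest located minimum at ωB97M-V/def2-TZVP//B3LYP-D3(BJ)/def2-SVP in the gas phase. On the height of that climb, the blind forecast of 20.0 kcal/mol for the barrier in electronic energy above the reactant at its lowest located minimum at ωB97M-V/def2-TZVP//B3LYP-D3(BJ)/def2-SVP in the gas phase lies 13.9 kcal/mol over the calculated value.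

What happens when you keep the geometries and swap the method for the energy? Keeping the structures of the saddle point and of the minima on both sides as B3LYP-D3(BJ)/def2-SVP gave them, the barrier in electronic energy above the reactant at its lowest located minimum in the gas phase is 6.5 kcal/mol at B3LYP-D3(BJ)/def2-SVP, 6.2 kcal/mol at M06-2X/6-31G(d), 7.1 kcal/mol at ωB97X-D/def2-TZVP and 6.1 kcal/mol at ωB97M-V/def2-TZVP. Going from B3LYP-D3(BJ)/def2-SVP to M06-2X/6-31G(d)//B3LYP-D3(BJ)/def2-SVP, in electronic energy in the gas phase, moves the barrier, counted from the reactant at its lowest located minimum, by 0.3 kcal/mol, which counts as about the same. Next, going from B3LYP-D3(BJ)/def2-SVP to ωB97X-D/def2-TZVP//B3LYP-D3(BJ)/def2-SVP, in electronic energy in the gas phase, moves the barrier, counted from the reactant at its lowest located minimum, by 0.6 kcal/mol, which counts as about the same.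

Where does the step lead? The path closes on a reaction energy in electronic energy between the minima at the two ends of the path at ωB97M-V/def2-TZVP//B3LYP-D3(BJ)/def2-SVP in the gas phase that comes to 0.3 kcal/mol. You can also read a reaction energy in electronic energy between the minima at the two ends of the path at B3LYP-D3(BJ)/def2-SVP in the gas phase that comes to 0.2 kcal/mol. Then comes a reaction energy in electronic energy between the separate, relaxed molecules of the two sides at ωB97M-V/def2-TZVP//B3LYP-D3(BJ)/def2-SVP in the gas phase that comes to 0.2 kcal/mol. The blind forecast of 4.0 kcal/mol for the reaction energy in electronic energy between the separate, relaxed molecules of the two sides at ωB97M-V/def2-TZVP//B3LYP-D3(BJ)/def2-SVP in the gas phase lies 3.8 kcal/mol over the calculated value.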